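What can be read off the drawings alone? The amine `C[NH:7]CC(=O)O` has N7 bearing a methyl group, a carboxymethyl group and the hydrogen H7. Its partner `[O:3]=[N:6][NH2:4]` has N6 doubly bonded to O3 and singly bonded to the amino nitrogen N4. The product is `C[N:7](CC(=O)O)[N:6]([OH:3])[NH2:4]`. Three changes must therefore happen: N6-N7 forms, O3-H7 forms, and N7-H7 breaks. N6-O3 drops to a single bond. The reacting atoms N7, H7, O3 and N6 close a ring of four atoms at the transition state, and the carboxylic acid group stands outside that ring.

What would one say without any number? The forecaster reasoned that the lone pair on N4 feeds into the nitroso group and should make N6 a reluctant target. It thought the amine would be a fair nucleophile only. The forecaster argued that a proton passed round a ring of four atoms, with no second molecule to relay it, should cost a good deal. The forecaster expected the lone pair of N7 to engage N6 before the proton moved, since the oxygen would need to become basic enough to take H7. It reasoned that charge would build up before the proton shifts, so the transition state should lie late. The forecaster pictured a path that would run in two stages through one saddle.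

Each of these points needs a number, and numbers need conventions. For the energies, energies are given in electronic energy at B3LYP-D3(BJ)/def2-SVP in the gas phase, unless something else is named, and a barrier is counted from the complex of the two partners. For the bonds, charges are IAO charges and bond orders are Wiberg bond orders in the IAO basis.

Where do N7 and N6 stand, and where is H7, at a point on the reactant side of the stretch? The calculation gives that at 26% of the stretch of the path in which the bonds change the electronic energy at B3LYP-D3(BJ)/def2-SVP in the gas phase is 29.6 kcal/mol above the complex of the two partners, with N6-N7 at 2.06 Å (bond order 0.25), O3-H7 at 1.88 Å (0.04), N7-H7 at 1.01 Å (0.86).

The next thing to look at is the top of the path, and again the place of H7 between N7 and O3. The calculation gives that at 54% of that stretch the energy is 55.5 kcal/mol, with N6-N7 at 1.91 Å (bond order 0.57), O3-H7 at 1.17 Å (0.47), N7-H7 at 1.35 Å (0.41).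

How high is the climb, then? At the level of the geometry the calculation gives a barrier of 55.5 kcal/mol in electronic energy above the complex of the two partners at B3LYP-D3(BJ)/def2-SVP in the gas phase. Beside it stands a barrier of 61.2 kcal/mol in electronic energy above the complex of the two partners at ωB97M-V/def2-TZVP//B3LYP-D3(BJ)/def2-SVP in the gas phase. On the height: the blind forecast of 36.0 kcal/mol for the barrier in electronic energy above the complex of the two partners at B3LYP-D3(BJ)/def2-SVP in the gas phase came out 19.5 kcal/mol too low.

Where does the saddle lie among the bond changes? On its position: the blind forecast that the transition state would be late does not hold: judged by how far the bond changes have come, the transition state is central.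

Does the path fall into parts? On its shape: the forecast that the path would run in two stages does not hold: the path has a single stage.

And the sequence of the two new bonds? On that question: the forecast that N6-N7 would change before O3-H7 along the path has the numbers leaning its way: the bond orders put N6-N7 ahead, though the lead is not wide enough on every measure for a firm call.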